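Which bonds have to be made, and which broken, in `c1cc([C:4]#[N+:9][S-:7])ccc1C1CC1.[CH:6]#[CH:8]>>c1cc(-[c:4]2[n:9][s:7][cH:8][cH:6]2)ccc1C1CC1`?

The step drawn here, read from left to right, is a 1,3-dipolar cycloaddition of a nitrile sulfide to an alkyne.

Two bonds form. C4-C6 joins the nitrile carbon to one carbon of the alkyne, and S7-C8 joins the sulfur to the other carbon of the alkyne. No bond breaks outright. Two existing bonds stay in place and change their order: C4-N9 is drawn as a triple bond in the nitrile sulfide and as a ring bond in the product, and C6-C8 is drawn as the triple bond of the alkyne and as a ring bond in the product.

What are the molecules that carry these atoms? The nitrile sulfide `[S-:7][N+:9]#[C:4]c1ccc(C2CC2)cc1` holds a chain of three atoms, carbon C4, nitrogen N9 and sulfur S7. N9 bears a formal positive charge and S7 a formal negative charge. The alkyne `[CH:6]#[CH:8]` is acetylene, with two carbons, C6 and C8, joined by a triple bond. The product `c1cc(-c2ccc(C3CC3)cc2)ns1` is an isothiazole with an aryl group on its ring.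

What stands at the reacting atoms? C4 bears a benzene ring, attached through one of its carbons, and that ring carries a cyclopropyl group at the position para to C4. N9 has C4 and S7 as its two neighbours and carries no group of its own. S7 is the end of the chain, with N9 as its one neighbour. C6 and C8 each bear one hydrogen, and the alkyne has no substituent at all.

What does the new ring look like? It is five-membered, with three carbons, one nitrogen and one sulfur. Going round it, the atoms run C4, N9, S7, C8, C6. The nitrogen and the sulfur stay bonded to each other. C6 now stands between C4 and C8, and C8 between C6 and S7, each still with its hydrogen. C4 keeps the benzene ring as its substituent, and the cyclopropyl group stays as drawn on the far side of that ring.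

Energies are electronic, at B3LYP-D3(BJ)/def2-SVP in the gas phase, counted from the complex of the two partners; how far a bond has come means the share made of its change in Wiberg bond order between the path's two ends. The step has a barrier of 12.9 kcal/mol and a reaction energy of -75.4 kcal/mol. At the saddle point C4-C6 measures 2.27 Å (bond order 0.24) and S7-C8 measures 2.76 Å (bond order 0.23). At the saddle point the two forming bonds have come 19% of their way on the mean; its class, 205 steps computed alike, has a median of 18%, with eight of ten from 16% to 20%: this step lies at the upper edge of that span. Of these steps the half with a reaction energy of -75.4 kcal/mol or under has its saddle points at a median of 17%, the other half at 19%: in this class the bonds have come less far at the saddle points of the more downhill steps; this step is of the more downhill half. Beside two other classes computed alike, from the most downhill on, each with its median reaction energy and the median of how far the bonds have come at its saddle points: this step's own class, 205 steps: -75.4 kcal/mol, 18%; 43 steps of the kind a retro-Diels-Alder loss of an alkene from a bicyclooctadiene to an arene: -10.3 kcal/mol, 50%; 44 steps of the kind a loss of carbon dioxide from a 1,3,4-oxathiazol-2-one to a nitrile sulfide: +8.6 kcal/mol, 62%.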